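`COC(=O)C[C:9]#[N+:5][S-:8].c1cncc([C:3]#[CH:7])c1`

On C9 of `COC(=O)C[C:9]#[N+:5][S-:8]` stands a methylene group, and that methylene carries the ester group, so the ester sits one carbon away from C9. C9 bears no other substituent. Across the triple bond from C9 lies N5, drawn with a formal positive charge. N5 is bonded to S8, drawn with a formal negative charge, and S8 is bonded to nothing else.

What does the other molecule bring? In `c1cncc([C:3]#[CH:7])c1` the reacting carbons are the two carbons of the alkyne. C3 bears the pyridine ring, attached through a ring carbon. C7 bears one hydrogen and no other group, which makes it the terminal end of the alkyne.

Which ends meet? The product is `COC(=O)C[c:9]1[n:5][s:8][cH:7][c:3]1-c1cccnc1`. There C9 is bonded to C3 and S8 is bonded to C7, so the methylene with its ester and the pyridine ring stand on neighbouring ring carbons. C7 keeps its hydrogen and stands beside sulfur.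

What kind of ring is this? The ring of the product has five members: one sulfur, one nitrogen and three carbons. The sulfur and the nitrogen are bonded to each other, and that bond comes over from the starting molecule.

Which bonds change? Two new bonds form in the same step, C9-C3 and S8-C7, and no bond breaks. C9-N5 and C3-C7 are drawn as triple bonds on the reactant side and as ring bonds on the product side. The bonds that attach the methylene and the pyridine ring stay in place.

What does it cost to reach the saddle point of this step?

Energies are electronic, at B3LYP-D3(BJ)/def2-SVP; the barrier is counted from the complex of the two partners; each number in a solvent rests on single points at the gas-phase geometries and is set against the gas phase; 0.5 kcal/mol or less counts as about the same. The calculation gives a barrier of 13.3 kcal/mol in the gas phase. In acetonitrile the conductor-like model raises the barrier by 1.4 kcal/mol and SMD raises it by 2.0 kcal/mol. In toluene the conductor-like model raises the barrier by 0.7 kcal/mol and SMD raises it by 1.4 kcal/mol. In the conductor-like model the barrier comes out 0.7 kcal/mol higher in acetonitrile than in toluene.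

The charges are IAO charges. The labelled atoms are C9, N5 and S8 of the three-atom chain and the alkyne carbons C3 and C7; at them C9-C3 and S8-C7 form, while C9-N5 and C3-C7 pass from drawn triple bonds to ring bonds. At the transition state the labelled atoms bear about as much charge, signs aside, as at the reactant end of the path. Of every 100 steps computed alike whose labelled atoms bear about as much charge, signs aside, at the transition state, acetonitrile in the conductor-like model lowers the barrier in 47, leaves it about the same in 35 and raises it in 18: this step is one of the 18 with the higher barrier; in SMD acetonitrile raises this step's barrier.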